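At the reactant end of the path the four-membered ring is closed. The reaction as drawn is `C/C(c1cccnc1)=[C:1]1\[CH2:6][C:8](=O)[O:3]1>>CC(c1cccnc1)=[C:1]=[CH2:6].O=[C:8]=[O:3]`. The step drawn here, read from left to right, is a loss of carbon dioxide from a 4-alkylidene beta-lactone to an allene. The ring holds four atoms in the sequence C1, C6, C8, O3. C1 carries the exocyclic double bond to the carbon that bears the methyl group and the pyridine ring; C6 is a methylene group between C1 and C8; C8 is the carbonyl carbon, with its second oxygen outside the ring; O3 is the ring oxygen, joined to both C8 and C1. Comparing the two sides of the arrow, two bonds of the ring break, C6-C8 and O3-C1, and these two share no atom. The ring therefore falls into two pairs of atoms that are bonded already: C1 with C6, and C8 with O3. In the allene C6-C1 rises to a double bond, and C1 becomes the central carbon, with double bonds to C6 and to the carbon bearing the methyl group and the pyridine ring. In the carbon dioxide C8-O3 rises to a double bond, and C8 stands between two oxygens. The methyl group and the pyridine ring take part in none of the drawn bond changes.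

Two matters remain open along the path: where the transition state lies, and how the two breaking bonds are timed against each other. For the energies below, barriers are counted from the minimum at the reactant end of the path; unless something else is named they are given in electronic energy, in the gas phase, at B3LYP-D3(BJ)/def2-SVP. For the bonds, by bond order is meant the Wiberg bond order in the IAO basis.

Take the ring bonds C6-C8 and O3-C1 on the climb: at 25% of the stretch of the path in which the bonds change the electronic energy at B3LYP-D3(BJ)/def2-SVP in the gas phase is 30.1 kcal/mol above the minimum at the reactant end of the path, with C6-C8 at 1.55 Å (bond order 0.90), O3-C1 at 1.88 Å (0.68). Do the two ring bonds change together or one after the other? Along the path O3-C1 changes before C6-C8. In the calculation, O3-C1 is half changed at 40% of the stretch of the path in which the bonds change, and C6-C8 is half changed at 63% of that stretch.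

Where does the transition state lie? The transition state lies at 58% of that stretch. At the transition state, O3-C1 is further along than C6-C8. Judged by how far the bond changes have come at the transition state, 61% on average (under 40% early, over 60% late), the transition state is late; the per cent of the stretch says where it lies on the way, which is another measure. The path has a single stage.

How high is the transition state? The climb comes out as a barrier in electronic energy above the minimum at the reactant end of the path at B3LYP-D3(BJ)/def2-SVP in the gas phase that comes to 48.7 kcal/mol. Beside it stands a barrier in electronic energy above the minimum at the reactant end of the path at ωB97M-V/def2-TZVP//B3LYP-D3(BJ)/def2-SVP in the gas phase that comes to 52.4 kcal/mol.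

On the product side of the transition state, C6-C8 and O3-C1 are the bonds to read again: at 95% of the stretch of the path in which the bonds change the electronic energy at B3LYP-D3(BJ)/def2-SVP in the gas phase is 27.6 kcal/mol above the minimum at the reactant end of the path, with C6-C8 at 2.21 Å (bond order 0.11), O3-C1 at 2.44 Å (0.02). The point at 95% of that stretch is not the path's end: its energy stands 30.2 kcal/mol above the minimum at the product end of the path. The calculation gives a reaction energy of -2.6 kcal/mol in electronic energy between the minima at the two ends of the path at B3LYP-D3(BJ)/def2-SVP in the gas phase.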